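Two lactones are drawn, alike but for one group. The methylthio member is `CS[C:11]1=[CH:1][C@H:8]2[CH:7]=[CH:6][C@:2]1(C)[O:4][C:5]2=O`, the hydroxymethyl member `C[C@:2]12[CH:6]=[CH:7][C@H:8]([C:5](=O)[O:4]1)[CH:1]=[C:11]2CO`. In both, C2 carries a methyl group and the ring oxygen O4, and C8 carries the carbonyl carbon C5. C11 is bonded to C2 and double-bonded to C1. The varied group stands on C11: a methylthio group in one member, a hydroxymethyl group in the other.

What happens to these molecules? The reaction is `CS[C:11]1=[CH:1][C@H:8]2[CH:7]=[CH:6][C@:2]1(C)[O:4][C:5]2=O>>CS[c:11]1[c:2](C)[cH:6][cH:7][cH:8][cH:1]1.O=[C:5]=[O:4]`, and the hydroxymethyl member takes the same course. Two bonds break: C2-O4 and C8-C5. The products are carbon dioxide and a benzene ring. So the varied group sits on no atom that loses a bond, and it stands next to C2, which does.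

What should the group do to the barrier? The forecaster reasoned that O4 would grow electron rich as C2-O4 lengthened. It reasoned that the hydroxyl hydrogen of the hydroxymethyl group could reach O4 from its place on C11. That contact should strengthen on the way to the transition state. It should then stabilise the transition state beyond the reactant. The methylthio group should offer nothing specific to the departing oxygen. The forecaster expected the lower barrier for the hydroxymethyl member, and it guessed a definite size for the gap.

For the calculation, the level is ωB97M-V/def2-TZVP//B3LYP-D3(BJ)/def2-SVP in the gas phase and the energies are given in electronic energy, unless something else is named; a barrier is counted from the reactant at its lowest located minimum. The blind forecast that the hydroxymethyl member would have the lower barrier holds: the barrier in electronic energy above the reactant at its lowest located minimum at ωB97M-V/def2-TZVP//B3LYP-D3(BJ)/def2-SVP in the gas phase for the hydroxymethyl member, 16.9 kcal/mol, is lower than that for the methylthio member, 19.0 kcal/mol. As for the size of the difference, the blind forecast of 1.5 kcal/mol for the gap by which the hydroxymethyl member would lie below the other, both barriers taken in electronic energy above the reactant at its lowest located minimum at ωB97M-V/def2-TZVP//B3LYP-D3(BJ)/def2-SVP in the gas phase, came out 0.6 kcal/mol too small, which counts as a hit.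

How far apart do the two members stand? In the calculation, the barrier in electronic energy above the reactant at its lowest located minimum at ωB97M-V/def2-TZVP//B3LYP-D3(BJ)/def2-SVP in the gas phase of the methylthio member lies 2.1 kcal/mol above that of the hydroxymethyl member.

What do the two transition states show? C2 stands beside the varied group. The bond to ask about is C2-O4, and then C8-C5. For what comes now, the charges are IAO charges and the bond orders are of Wiberg's kind, in the IAO basis, at B3LYP-D3(BJ)/def2-SVP. At the transition state of the hydroxymethyl member, C2-O4 is further along than C8-C5, and C2-O4 is further along than C8-C5 at the transition state of the methylthio member.

What of the distances and the charges on the reacting atoms? In the optimised structures, the two members are about the same in the C8-C5 distance, the C2-O4 distance, the charge on C8, the charge on C2, the charge on O4 and the charge on C5, all at the transition state.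

Where on the path do the transition states stand? Here, the transition state is early in both members.

Where does the step end? The reaction energy in electronic energy between the separate, relaxed molecules of the two sides at ωB97M-V/def2-TZVP//B3LYP-D3(BJ)/def2-SVP in the gas phase for the hydroxymethyl member, -40.6 kcal/mol, and that for the methylthio member, -39.9 kcal/mol, are about the same.

And with the method of the geometry optimisation? The barrier in electronic energy above the reactant at its lowest located minimum at B3LYP-D3(BJ)/def2-SVP in the gas phase for the methylthio member, 14.0 kcal/mol, is higher than that for the hydroxymethyl member, 11.9 kcal/mol.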